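`C1C[CH2:5][N:7]1[CH:1]=[O:4]`

Notes to self, formyl azetidine falling apart. Bonds to track: H1-H5 forms, C1-H1 breaks, C5-H5 breaks, C1-N7 breaks. The full labelled step is `C1C[CH2:5][N:7]1[CH:1]=[O:4]>>[H][H].C1C[CH:5]=[N:7]1.[O+:4]#[C-:1]`.

Reading the drawing of `C1C[CH2:5][N:7]1[CH:1]=[O:4]`: N7 is a member of the four-membered ring and carries the formyl carbon C1, which holds H1 and the double bond to O4. C5 is the ring carbon next to N7 and holds H5. When the formyl group leaves N7 and gives up H1, what remains of it is `[C-:1]#[O+:4]`. H1 pairs up with H5 to give `[H][H]`. In the drawn structures C1-O4 rises to a triple bond, N7-C5 rises to a double bond, and the ring survives as `C1=NCC1`. One molecule goes in, three come out.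

At the saddle point the reacting atoms form a ring of five atoms. Going round it by the labels: C1, H1, H5, C5, N7, and back to C1.

Open questions for later. How high is the climb to this saddle point? How does the number move when the same geometries are handed to another functional and another basis set? What does the dispersion term contribute to the barrier?

Convention to keep in mind: unless something else is named, an energy here is an electronic energy at B3LYP-D3(BJ)/def2-SVP in the gas phase, and a barrier is counted from the minimum at the reactant end of the path.

For the geometry's own level the calculation gives a barrier of 86.5 kcal/mol in electronic energy above the minimum at the reactant end of the path at B3LYP-D3(BJ)/def2-SVP in the gas phase. The products' end of the path then comes with a reaction energy of 56.2 kcal/mol in electronic energy between the minima at the two ends of the path at B3LYP-D3(BJ)/def2-SVP in the gas phase.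

Same functional with the dispersion term taken away: the calculation gives a barrier of 87.5 kcal/mol in electronic energy above the minimum at the reactant end of the path at B3LYP/def2-SVP//B3LYP-D3(BJ)/def2-SVP in the gas phase. As for the term itself, at B3LYP-D3(BJ)/def2-SVP, in electronic energy, the D3(BJ) dispersion term lowers the barrier, counted from the minimum at the reactant end of the path, by 1.1 kcal/mol.

Next functional, next basis set: the calculation gives a barrier of 88.5 kcal/mol in electronic energy above the minimum at the reactant end of the path at M06-2X/def2-TZVP//B3LYP-D3(BJ)/def2-SVP in the gas phase. Against the starting value, going from B3LYP-D3(BJ)/def2-SVP to M06-2X/def2-TZVP//B3LYP-D3(BJ)/def2-SVP, in electronic energy in the gas phase, raises the barrier, counted from the minimum at the reactant end of the path, by 2.0 kcal/mol. The calculation puts the two ends of the path apart by a reaction energy of 47.1 kcal/mol in electronic energy between the minima at the two ends of the path at M06-2X/def2-TZVP//B3LYP-D3(BJ)/def2-SVP in the gas phase.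

Third functional, with that basis set kept: the calculation gives a barrier of 87.8 kcal/mol in electronic energy above the minimum at the reactant end of the path at ωB97M-V/def2-TZVP//B3LYP-D3(BJ)/def2-SVP in the gas phase, and for the ends of the path a reaction energy of 46.0 kcal/mol in electronic energy between the minima at the two ends of the path at ωB97M-V/def2-TZVP//B3LYP-D3(BJ)/def2-SVP in the gas phase. For the shift, going from B3LYP-D3(BJ)/def2-SVP to ωB97M-V/def2-TZVP//B3LYP-D3(BJ)/def2-SVP, in electronic energy in the gas phase, raises the barrier, counted from the minimum at the reactant end of the path, by 1.3 kcal/mol.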